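`CO[C:8](=O)[C@@:4]1(C)[CH:7]=[CH:5][C:6](c2ccc(Br)cc2)=[CH:9]1>>CO[C:8](=O)[C@H:9]1[C:4](C)=[CH:7][CH:5]=[C:6]1c1ccc(Br)cc1`

`CO[C:8](=O)[C@@:4]1(C)[CH:7]=[CH:5][C:6](c2cc(F)cc(F)c2)=[CH:9]1>>CO[C:8](=O)[C@H:9]1[C:4](C)=[CH:7][CH:5]=[C:6]1c1cc(F)cc(F)c1`

The pair shown is made of two reactions of a single class: each time, from left to right as drawn, a [1,5]-sigmatropic shift of an acyl group around a cyclopentadiene ring.

The one group that is changed is the aryl ring on C6: the 4-bromophenyl member carries a phenyl ring with bromine at the para position, and the 3,5-difluorophenyl member carries a phenyl ring with fluorine at both meta positions. The left-hand side of each reaction is a five-membered carbon ring made up of C4, C7, C5, C6 and C9, in which C4 is a quaternary carbon bearing a methyl group and the methyl ester group, whose carbonyl carbon is C8. The right-hand side holds the same atoms in the same five-membered ring, with the methyl ester group now on C9. The C8-C9 bond is present only on the right-hand side, and the C8-C4 bond is gone there. Within the ring, C4-C7 and C6-C5 each rise to a double bond, while C9-C6 and C5-C7 each drop to a single bond. The stereocentre is C4 on the left-hand side and C9 on the right-hand side. On both sides the aryl ring stands on C6, an atom of two ring bonds that change and the neighbour of C9, the atom that receives C8. Only C9 lies between C6 and C4, the atom that parts from C8. The bromine and the fluorines lie further off, on the outer positions of the aryl ring.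

Neither kind of energy has structures of its own: structures and harmonic frequencies are those of B3LYP-D3(BJ)/def2-SVP; a difference of 1.0 kcal/mol or less is too close to call; above that, the lower reaction energy is the more negative or less positive one; the level B3LYP-D3(BJ)/def2-SVP and the gas phase are common to the four reaction energies; right-hand side less left-hand side, taken between the reactant and the product, each at its lowest located minimum: that is either member's reaction energy; in the free energies the temperature is 298.15 K and each molecule is an ideal gas at 1 atm.

Taken in electronic energy, the reaction energy is -6.7 kcal/mol in the 4-bromophenyl member's case and -6.8 kcal/mol in the 3,5-difluorophenyl member's: too close to call, the difference being 0.1 kcal/mol.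

The 4-bromophenyl member's reaction energy in free energy amounts to -7.3 kcal/mol, the 3,5-difluorophenyl member's to -5.3 kcal/mol; the 4-bromophenyl member's reaction energy is the lower of the two, by 2.0 kcal/mol.

The 3,5-difluorophenyl member's reaction energy less the 4-bromophenyl member's equals the energy of an exchange on paper, in which the 3,5-difluorophenyl member's reaction runs forwards and the 4-bromophenyl member's backwards.

From electronic energy to free energy, -0.6 kcal/mol is the shift of the 4-bromophenyl member's reaction energy and +1.5 kcal/mol that of the 3,5-difluorophenyl member's; the difference between the two changes by 2.1 kcal/mol, from -0.1 kcal/mol to +2.0 kcal/mol.

For this class the count runs over 126 pairs, which draw on 121 reactions: one reaction energy shifts by 0.8 kcal/mol and a pair's difference by 0.4 kcal/mol (median sizes); in eight pairs out of ten the difference changes by 1.1 kcal/mol at most; 60 pairs can be ranked in electronic energy, and in free energy the ranking is unchanged in 49, reversed in none and lost, as too close, in 11; the pairs counted for the class include this pair.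

For one more pair from the class, take the difference in free energy to be its value in electronic energy: within 1.1 kcal/mol of that value eight times out of ten; the ranking is kept in 49 of 60 ranked pairs; single reaction energies are shifted at least twice as much, 0.8 kcal/mol against 0.4 kcal/mol in the median; the counts compare one setting with the other and give no verdict on the harmonic treatment.

This pair: a change of 2.1 kcal/mol in the difference, outside the 1.1 kcal/mol that covers eight pairs in ten; no ranking can be given in electronic energy; in free energy the 4-bromophenyl member is the lower.

How often such an estimate holds was counted on some computed cases of the class; for further cases it may hold less often.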